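`CC(=O)OC[C:4](=[C:3]=[O:10])[C:5](C)=[O:2].[CH:1]#[CH:9]`

You have two new bonds to find, O2-C1 and C3-C9, in this reaction: `CC(=O)OC[C:4](=[C:3]=[O:10])[C:5](C)=[O:2].[CH:1]#[CH:9]>>CC(=O)OC[c:4]1[c:3](=[O:10])[cH:9][cH:1][o:2][c:5]1C`. As drawn, from left to right, this step is a [4+2] cycloaddition of an alpha-oxoketene with an alkyne to a 4H-pyran-4-one.

Start on the left. What is `CC(=O)OC[C:4](=[C:3]=[O:10])[C:5](C)=[O:2]`? It is the alpha-oxoketene: C3 is the central ketene carbon, double-bonded to O10 on one side and to C4 on the other. C4 carries an acetoxymethyl group and the acetyl carbon C5, which bears a methyl group and is double-bonded to O2. Its partner `[CH:1]#[CH:9]` is ethyne, with C1 triple-bonded to C9 and one hydrogen on each carbon.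

On the right stands `CC(=O)OC[c:4]1[c:5](C)[o:2][cH:1][cH:9][c:3]1=[O:10]`, one molecule with a six-membered ring. Which atoms make up that ring? Starting at O2, you meet C1, C9, C3, C4 and C5, and C5 is bonded back to O2.

And what is broken? No pair of bonded atoms comes apart; what goes is multiple bonding. C4-C3 drops to a single bond, and O2-C5 drops to a single bond. C5-C4 rises to a double bond. C1-C9, triple on the left, is a double bond on the right. C3, with O10 on it, is now the carbonyl carbon of the ring, and O2 is the ring oxygen.

Electronic energies in the gas phase are used throughout; reaction energies are differences between the separate, relaxed molecules of the two sides; the geometries come from B3LYP-D3(BJ)/def2-SVP and stay the same at both levels. At B3LYP/def2-SVP this step's reaction energy is -59.6 kcal/mol; at B3LYP-D3(BJ)/def2-SVP it is -64.5 kcal/mol: a shift of -4.9 kcal/mol. Among the 277 steps counted for this class, the median shift is -6.0 kcal/mol, with eight of ten between -7.2 kcal/mol and -4.8 kcal/mol; among those counted, this step lies inside that span. Given a further step of the class, take 6.0 kcal/mol off the value at B3LYP/def2-SVP, and the result estimates its reaction energy at B3LYP-D3(BJ)/def2-SVP, allowing 1.2 kcal/mol, that span's farthest reach from its median; the margin is on the shift between the two levels alone, not on how accurate either level is. On this step: -59.6 kcal/mol less 6.0 kcal/mol gives -65.6 kcal/mol; the value computed at B3LYP-D3(BJ)/def2-SVP is -64.5 kcal/mol; 1.1 kcal/mol apart, inside the margin.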